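I start with what is drawn. The diene is `CS(=O)(=O)[C:5]([CH:3]=[CH2:6])=[CH2:8]`. A methylsulfonyl group sits on C5, an inner carbon of the diene. C5 is double-bonded to the methylene C8 and single-bonded to C3. C3 is double-bonded to the methylene C6. Both ends of the diene, C6 and C8, carry only hydrogens.

The partner is `O=[N+]([O-])[CH:1]=[CH2:4]`. A nitro group sits on C1. C4 is the bare methylene end.

Now the product, `CS(=O)(=O)[C:5]1=[CH:3][CH2:6][C@H:1]([N+](=O)[O-])[CH2:4][CH2:8]1`. I read the ring off atom by atom: C5, C3, C6, C1, C4, C8, and back to C5. Six carbons as drawn. Two bonds form. C6-C1 forms. C8-C4 forms. C6 is the diene end remote from the sulfonyl-bearing carbon, and it is joined to the carbon that bears the nitro group. C8, the neighbour of C5, is joined to the bare end C4.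

The rest is bookkeeping. C3-C5 rises to a double bond. C6-C3 drops to a single bond. C5-C8 drops to a single bond. C1-C4 drops to a single bond. I commit to that list and move on.

At the saddle point the reacting atoms form a ring of six atoms, and its shape is endo. The saddle point and the minima on both sides were optimised at B3LYP-D3(BJ)/def2-SVP in the gas phase. All other levels are single points on those structures.

Here are my questions. How high is the barrier at the geometry's own level? What does each of the other levels give for it? By how much does each differ from the geometry's own level?

Before any energy I fix the convention: what follows is electronic energy at B3LYP-D3(BJ)/def2-SVP in the gas phase wherever nothing else is named, with each barrier counted from the separated molecules.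

Now the barriers. With the saddle point and the minima on both sides kept as optimised at B3LYP-D3(BJ)/def2-SVP, the barrier in electronic energy above the separated molecules in the gas phase comes to 6.5 kcal/mol at B3LYP-D3(BJ)/def2-SVP, 15.8 kcal/mol at B3LYP/6-31G(d), 6.1 kcal/mol at B3LYP-D3(BJ)/6-31G(d), 12.6 kcal/mol at M06-2X/def2-TZVP, 11.3 kcal/mol at ωB97X-D/def2-SVP and 14.5 kcal/mol at ωB97X-D/def2-TZVP.

Next question: what does the step release? At the geometry's own level the calculation yields a reaction energy in electronic energy between the separate, relaxed molecules of the two sides at B3LYP-D3(BJ)/def2-SVP in the gas phase that comes to -54.1 kcal/mol. Going on to the next name, I find a reaction energy in electronic energy between the separate, relaxed molecules of the two sides at B3LYP/6-31G(d)//B3LYP-D3(BJ)/def2-SVP in the gas phase that comes to -46.7 kcal/mol. With the dispersion-corrected version comes a reaction energy in electronic energy between the separate, relaxed molecules of the two sides at B3LYP-D3(BJ)/6-31G(d)//B3LYP-D3(BJ)/def2-SVP in the gas phase that comes to -53.7 kcal/mol. Then there is a reaction energy in electronic energy between the separate, relaxed molecules of the two sides at M06-2X/def2-TZVP//B3LYP-D3(BJ)/def2-SVP in the gas phase that comes to -52.5 kcal/mol. The remaining two levels bring a reaction energy in electronic energy between the separate, relaxed molecules of the two sides at ωB97X-D/def2-SVP//B3LYP-D3(BJ)/def2-SVP in the gas phase that comes to -61.7 kcal/mol and a reaction energy in electronic energy between the separate, relaxed molecules of the two sides at ωB97X-D/def2-TZVP//B3LYP-D3(BJ)/def2-SVP in the gas phase that comes to -54.2 kcal/mol.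

Now the shifts of the barrier, in the same order of levels. In electronic energy in the gas phase, the change from B3LYP-D3(BJ)/def2-SVP to B3LYP/6-31G(d)//B3LYP-D3(BJ)/def2-SVP raises the barrier, counted from the separated molecules, by 9.2 kcal/mol. In electronic energy in the gas phase, the change from B3LYP-D3(BJ)/def2-SVP to B3LYP-D3(BJ)/6-31G(d)//B3LYP-D3(BJ)/def2-SVP moves the barrier, counted from the separated molecules, by 0.5 kcal/mol, which counts as about the same. In electronic energy in the gas phase, the change from B3LYP-D3(BJ)/def2-SVP to M06-2X/def2-TZVP//B3LYP-D3(BJ)/def2-SVP raises the barrier, counted from the separated molecules, by 6.1 kcal/mol. In electronic energy in the gas phase, the change from B3LYP-D3(BJ)/def2-SVP to ωB97X-D/def2-SVP//B3LYP-D3(BJ)/def2-SVP raises the barrier, counted from the separated molecules, by 4.7 kcal/mol. In electronic energy in the gas phase, the change from B3LYP-D3(BJ)/def2-SVP to ωB97X-D/def2-TZVP//B3LYP-D3(BJ)/def2-SVP raises the barrier, counted from the separated molecules, by 8.0 kcal/mol.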